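Here is the step I have to think through: `C[C:4](=[O:8])[N:6](c1cccc([N+](=O)[O-])c1)[SiH3:7]>>C/[C:4]([O:8][SiH3:7])=[N:6]\c1cccc([N+](=O)[O-])c1`.

Seeing it, the forecaster reasoned that nothing would leave and nothing would enter.

As drawn, from left to right, this step is a 1,3-shift of a silyl group from nitrogen to oxygen.

I read the drawing before anything else. There is one molecule on each side. On the left Si7 sits on N6, and on the right it sits on O8. C4 carries the methyl group and stays bonded to both N6 and O8. The nitrophenyl group stays on N6. Si7-O8 forms and Si7-N6 breaks. C4-O8 drops to a single bond and N6-C4 rises to a double bond. I commit to that much.

Now the reasoning from the structures alone. The forecaster pictured a cyclic arrangement around silicon. Silicon would stand between N6 and O8, and C4 would close the ring. The forecaster argued that silicon would tolerate a fifth contact well. It reasoned that silicon would be bound to both heteroatoms at once. Both bonds should be stretched at the transition state. The forecaster reasoned that the nitrophenyl group would pull electron density out of the nitrogen lone pair. That should weaken Si7-N6 and make its cleavage cheaper. Hard oxygen should remain a good partner for silicon. The tight ring would keep the barrier up, the forecaster thought. The small silyl group was expected to keep it down. From these costs the forecaster inferred one value for the barrier. It inferred one stretched length for each of the two bonds. The forecaster judged that neither bond would be close to its final state. It concluded that the transition state would be central.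

Now I turn to the calculation, and I begin with the bond that breaks. The optimised reactant has Si7-N6 at 1.80 Å at the reactant end of the path. The saddle point has Si7-N6 at 2.04 Å at the transition state. The forecast of 2.05 Å for Si7-N6 came out 0.01 Å too long, which counts as a hit.

I go on to the bond that forms. The optimised product has Si7-O8 at 1.72 Å at the product end of the path. The saddle point carries Si7-O8 at 1.94 Å at the transition state. The forecast of 1.93 Å for Si7-O8 came out 0.01 Å too short, which counts as a hit.

Next comes the height of the step. For everything that follows, energies are given in electronic energy at B3LYP-D3(BJ)/def2-TZVP//B3LYP-D3(BJ)/def2-SVP in the gas phase, unless something else is named, and a barrier is counted from the minimum at the reactant end of the path. On the geometries optimised at B3LYP-D3(BJ)/def2-SVP, the saddle point's and those of the minima on both sides, the barrier in electronic energy above the minimum at the reactant end of the path in the gas phase comes to 11.5 kcal/mol at B3LYP-D3(BJ)/def2-SVP, 13.1 kcal/mol at M06-2X/6-311+G(d,p), 10.5 kcal/mol at M06-2X/6-31G(d), 9.0 kcal/mol at PBE0-D3(BJ)/def2-TZVP and 11.0 kcal/mol at B3LYP-D3(BJ)/def2-TZVP. The blind forecast of 24.0 kcal/mol for the barrier in electronic energy above the minimum at the reactant end of the path at B3LYP-D3(BJ)/def2-TZVP//B3LYP-D3(BJ)/def2-SVP in the gas phase came out 13.0 kcal/mol too high.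

I compare the two ends of the path. The calculation finds a reaction energy of -0.2 kcal/mol in electronic energy between the minima at the two ends of the path at B3LYP-D3(BJ)/def2-TZVP//B3LYP-D3(BJ)/def2-SVP in the gas phase.

What does a continuum medium do to the climb? Going from the gas phase to the SMD (solvation model based on density) continuum model of acetonitrile at B3LYP-D3(BJ)/def2-SVP, in electronic energy, moves the barrier, counted from the reactant at its lowest located minimum, by 0.1 kcal/mol, which counts as about the same. Going from the gas phase to the SMD (solvation model based on density) continuum model of toluene at B3LYP-D3(BJ)/def2-SVP, in electronic energy, moves the barrier, counted from the reactant at its lowest located minimum, by 0.1 kcal/mol, which counts as about the same.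

Now I look at the bonds themselves. The bond orders are of Wiberg's kind, in the IAO basis and the charges are IAO charges, at B3LYP-D3(BJ)/def2-SVP. At the saddle point I find a bond order of 0.44 for Si7-O8 at the transition state and a bond order of 0.46 for Si7-N6. The atoms around C4 show a bond order of 1.46 for N6-C4 and a bond order of 1.34 for C4-O8.

How far have the two bonds come? Si7-O8 has made 58% of its change in bond order, and Si7-N6 has made 45% of its change in bond order. The two forming and breaking bonds have made 52% of their change in bond order on average. The calculation adds a synchronicity of 0.88 at the transition state. Along the path the bonds change in one stage. As to the look of the saddle point, the blind forecast that the transition state would be central holds: this is a central transition state.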